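In `CN1[CH2:4][CH:7]=[C:9](c2cccc(Cl)c2)[CH2:1]1>>Cn1[cH:4][cH:7][c:9](-c2cccc(Cl)c2)[cH:1]1.[H][H]`, a methyl group stands on the ring nitrogen, which is bonded to both C4 and C1, and a chlorophenyl group stands on C9, its chlorine meta to the bond that joins the aryl ring to C9. The step drawn here, read from left to right, is a loss of dihydrogen from a five-membered ring (a 1,4-elimination across the ring).

The reactant, `CN1[CH2:4][CH:7]=[C:9](c2cccc(Cl)c2)[CH2:1]1`, has a five-membered ring of four carbons and one nitrogen, and its one ring double bond is C7-C9. C4 and C1 are the two methylene carbons of the ring, and each carries two hydrogens. H4 stands on C4 and H1 stands on C1. C4 is bonded to C7, which bears one hydrogen. C1 is bonded to C9, which bears the aryl group and no hydrogen. Read along the ring, the four carbons run C4, C7, C9, C1, with the double bond in the middle of that chain and a methylene carbon at each end. The nitrogen links the two ends and closes the ring.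

One molecule stands on the left of the arrow and two stand on the right. H4-C4 breaks and C1-H1 breaks, and H4-H1 forms, which gives `[H][H]`. The bonds from the nitrogen to its three carbons are drawn the same on both sides, and the aryl ring takes no part in the list of changes. The other product, `Cn1[cH:4][cH:7][c:9](-c2cccc(Cl)c2)[cH:1]1`, holds a pyrrole ring: C4-C7 rises to a double bond, C9-C1 rises to a double bond, and C7-C9 drops to a single bond. C4 and C1 now bear one hydrogen each.

B3LYP-D3(BJ)/def2-SVP for energies, geometries and harmonic frequencies alike, an ideal gas at 298.15 K and 1 atm; in this class one molecule passes through the saddle point, and barriers count from the reactant at its lowest located minimum. A Gibbs free energy of activation adds to the electronic barrier the changes in zero-point energy, thermal enthalpy and, times minus the temperature, entropy. The barrier goes from 45.7 kcal/mol in electronic energy to 41.7 kcal/mol in free energy: by -4.0 kcal/mol. 159 reactions of the class are counted: their median correction is -4.1 kcal/mol, and four of five run from -4.8 kcal/mol to -3.7 kcal/mol; here it lies inside that range. Taking 4.1 kcal/mol off the electronic barrier of each of these reactions gave the one in free energy to within 0.7 kcal/mol in at least four cases in five: the margin to keep. 45.7 kcal/mol less 4.1 kcal/mol leaves 41.6 kcal/mol; computed: 41.7 kcal/mol; the gap, 0.1 kcal/mol, lies inside the margin.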